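`C[n:8]1[n:9][n:6][c:5](CC(F)F)[n:3]1>>C[N-:8][N+:3]#[C:5]CC(F)F.[N:9]#[N:6]`

`CCCC[c:5]1[n:6][n:9][n:8](C)[n:3]1>>CCCC[C:5]#[N+:3][N-:8]C.[N:6]#[N:9]`

As drawn, from left to right, either reaction is a loss of dinitrogen from a 2-substituted tetrazole to a nitrile imine.

The single change between the two structures is the group on the methylene carbon attached to C5: a difluoromethyl group in the difluoromethyl member, a propyl group in the propyl member. Everything else in the two reactants is identical. Each reactant is a five-membered ring of four nitrogen atoms and one carbon atom. Read round the ring, the atoms stand in the sequence N8, N9, N6, C5, N3, with N3 joined to N8. N8 carries a methyl group, and C5 carries the side chain. In both members two ring bonds break, C5-N6 and N8-N9, and no bond forms between atoms that were separate. The ring thereby splits into two fragments. N9 and N6 leave as dinitrogen, drawn with a triple bond N9-N6. The other product is the nitrile imine, an open chain running from C5 through N3 to N8: C5-N3 is drawn as a triple bond, N3 bears a positive charge and N8 a negative charge. The methyl group remains on N8 and the side chain on C5. The changed group is no reacting atom: the methylene carbon stands between it and C5, an atom that loses a bond, and the group keeps its place on that side chain in the product.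

The energies in both media rest on the geometries optimised in the gas phase; at 1.0 kcal/mol or less a gap counts as too close to call; the kind of energy and the level stay the same throughout: electronic energy, at B3LYP-D3(BJ)/def2-SVP; a barrier means, for both members, the height above the reactant at its lowest located minimum.

In the gas phase the calculation gives 45.6 kcal/mol for the difluoromethyl member and 44.0 kcal/mol for the propyl member; the propyl member's is the lower by 1.6 kcal/mol.

The difluoromethyl member comes to a barrier of 48.4 kcal/mol in a conductor-like polarizable continuum model of acetonitrile, the propyl member to one of 47.0 kcal/mol: the two lie 1.4 kcal/mol apart, and the propyl member has the lower barrier.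

With the change of medium the difluoromethyl member's barrier moves by +2.8 kcal/mol and the propyl member's by +3.0 kcal/mol; the propyl member's barrier less the difluoromethyl member's makes a gap of -1.6 kcal/mol before the change and of -1.4 kcal/mol after, a move of 0.2 kcal/mol.

Taking the counted pairs of the class together, 46 pairs of 46 reactions, the same change of medium moves a barrier by 3.0 kcal/mol in the median and a pair's gap by 0.4 kcal/mol, sizes without sign; eight of ten gaps move by 1.3 kcal/mol or less; of the 30 pairs whose gap is called in the gas phase, the order in the conductor-like model of acetonitrile is the same in 24, the reverse in none and too close to call in 6; this pair is one of those counted.

If a further pair of this class is in question, carry the gap over from the gas phase to the conductor-like model of acetonitrile unchanged and allow 1.3 kcal/mol, which covers eight cases of ten; against a gap's 0.4 kcal/mol, a barrier's own median move is 3.0 kcal/mol: twice as much or more; what is counted is what the change of medium does to a pair's gap, not the error of the continuum model.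

With 0.2 kcal/mol, the move of this pair's gap lies within the allowance of 1.3 kcal/mol; the order of the two holds, with the propyl member the lower in the gas phase as in the conductor-like model of acetonitrile.

How often such an estimate holds was counted on some computed cases of the class; for further cases it may hold less often.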